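A forecaster handed only the structures would look first at the bridge spanning the six-membered carbon ring. The step as drawn is `CS[C:1]1=[C:3](C)[C@@H:5]2[C:4](=O)[O:8][C@H:9]1[C:10](C(F)(F)F)=[CH:7]2>>O=[C:4]=[O:8].CS[c:1]1[cH:9][c:10](C(F)(F)F)[cH:7][cH:5][c:3]1C`. As drawn, from left to right, this step is a retro-Diels-Alder loss of carbon dioxide from the bicyclic adduct of a 2-pyrone and an alkyne. In the reactant the ring runs through C1, C3, C5, C7, C10 and C9 and back to C1, with double bonds between C1 and C3 and between C7 and C10. C1 carries the methylthio group, C3 a methyl group and C10 the trifluoromethyl group, while C7 bears a hydrogen. The bridge runs from C5 through the carbonyl carbon C4 and the oxygen O8 to C9. On the product side the six ring carbons make up a benzene ring, and C4 and O8 leave as carbon dioxide. The two bonds that break are C5-C4 and C9-O8.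

The forecaster reasoned that the substituents would decide how the two cleavages divide the work. It reasoned that stretching C9-O8 would build positive character at C9. That character should spread into the alkene bearing the methylthio group. The carbonyl at C4 was expected to accommodate the negative character on the departing oxygen end. To the forecaster, the side of C5 would be poorer at stabilising positive charge and better at holding the fragment together. The forecaster concluded that the carbon-oxygen bond should be the longer of the two at the transition state, and it expected both to be clearly stretched. The forecaster assumed that the methyl and methylthio groups would lower the barrier somewhat, and it assumed that the trifluoromethyl group would raise it slightly. From that net effect the forecaster inferred a single figure for the barrier, and it inferred one length for each breaking bond. The transition state was expected to lie central between the intact bicyclic reactant and the separated fragments.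

The calculation now takes these items one at a time, and energies come first. Barriers are counted from the reactant at its lowest located minimum; unless something else is named they are given in electronic energy, in the gas phase, at ωB97M-V/def2-TZVP//B3LYP-D3(BJ)/def2-SVP. Over the whole step the calculation places a reaction energy of -42.1 kcal/mol in electronic energy between the separate, relaxed molecules of the two sides at ωB97M-V/def2-TZVP//B3LYP-D3(BJ)/def2-SVP in the gas phase. The climb to the transition state comes out as a 20.7 kcal/mol barrier in electronic energy above the reactant at its lowest located minimum at ωB97M-V/def2-TZVP//B3LYP-D3(BJ)/def2-SVP in the gas phase. The blind forecast of 27.0 kcal/mol for the barrier in electronic energy above the reactant at its lowest located minimum at ωB97M-V/def2-TZVP//B3LYP-D3(BJ)/def2-SVP in the gas phase came out 6.3 kcal/mol too high.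

The geometry is the next matter. For the carbon-carbon bond, the computed path has C5-C4 at 1.55 Å at the reactant end of the path and C5-C4 at 1.76 Å at the transition state. The forecast of 2.10 Å for C5-C4 came out 0.34 Å too long. The carbon-oxygen bond appears in the optimised structures with C9-O8 at 1.46 Å at the reactant end of the path and C9-O8 at 1.93 Å at the transition state. The forecast of 2.35 Å for C9-O8 came out 0.42 Å too long.

Bond orders come next. Charges are IAO charges and bond orders are Wiberg bond orders in the IAO basis, at B3LYP-D3(BJ)/def2-SVP. The two breaking bonds show a C5-C4 bond order of 0.63 at the transition state and a C9-O8 bond order of 0.44. The ring bonds at C5 show a C5-C7 bond order of 1.12 and a C5-C3 bond order of 1.08. Those at C9 show a C10-C9 bond order of 1.14 and a C9-C1 bond order of 1.17. The ring's two drawn double bonds show a C7-C10 bond order of 1.65 and a C3-C1 bond order of 1.60. The bridge itself has an O8-C4 bond order of 1.42.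

How far has each breaking bond come? C5-C4 has made 31% of its change in bond order, and C9-O8 has made 51% of its change in bond order. At the transition state, C9-O8 is further along than C5-C4. On average the two breaking bonds stand at 41% of their change in bond order at the transition state. Along the path the bonds change in one stage. The blind forecast that the transition state would be central holds: the transition state is central.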